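Note to self: read the groups off the drawing before touching any energy. The azide `CC(C)(C)[N:2]=[N+:1]=[N-:8]` has a tert-butyl group on N2; then comes the central N1 with its formal plus charge, then the terminal N8 with its formal minus charge. The alkene `[CH2:6]=[C:3](C)C=O` is unsymmetrical: C3 carries a methyl group and a formyl group, and C6 is a bare methylene end with two hydrogens. The whole step as drawn is `CC(C)(C)[N:2]=[N+:1]=[N-:8].C[C:3](C=O)=[CH2:6]>>CC(C)(C)[N:2]1[N:1]=[N:8][CH2:6][C@@:3]1(C)C=O`. As drawn, from left to right, this step is a 1,3-dipolar cycloaddition of an azide to an alkene.

Two bonds form, N2-C3 and N8-C6. So the substituted end of the alkene, C3, ends up on the nitrogen bearing the tert-butyl group, and the methylene end C6 ends up on the terminal nitrogen. C3-C6 drops to a single bond, and so does N2-N1. The product `CC(C)(C)[N:2]1[N:1]=[N:8][CH2:6][C@@:3]1(C)C=O` carries a five-membered ring. Its ring runs N2, N1, N8, C6, C3. The formyl group and the methyl group both stay on C3 as drawn, and the tert-butyl group stays on N2.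

Two conventions for the numbers. Bond orders are Wiberg bond orders in the IAO basis. What follows is electronic energy at B3LYP-D3(BJ)/def2-SVP in the gas phase, with each barrier counted from the complex of the two partners, wherever nothing else is named.

What do the distances N2-C3 and N8-C6 come to partway up? At 25% of the stretch of the path in which the bonds change, the electronic energy at B3LYP-D3(BJ)/def2-SVP in the gas phase is 15.8 kcal/mol above the complex of the two partners, with N2-C3 at 2.38 Å (bond order 0.12), N8-C6 at 2.25 Å (0.19).

Where does the transition state for closing N2-C3 and N8-C6 lie? The transition state comes at 46% of the stretch of the path in which the bonds change. How high is that saddle point? The calculation has a barrier that comes to 20.1 kcal/mol in electronic energy above the complex of the two partners at B3LYP-D3(BJ)/def2-SVP in the gas phase. Next to it stands a barrier that comes to 24.4 kcal/mol in electronic energy above the complex of the two partners at ωB97M-V/def2-TZVP//B3LYP-D3(BJ)/def2-SVP in the gas phase. How far have N2-C3 and N8-C6 come there on average, going by their bond orders? Early or late is judged here by the bond orders: on average the two forming bonds have come 39% of their way at the transition state (early under 40%, late over 60%), which makes it early; the place on the way, in per cent of the stretch, is a second measure. Along the path the bonds change in one stage. The shape at the saddle point is s-trans: the non-reacting carbonyl group on C3 has its oxygen on the side of its bond to C3 away from the double bond C3-C6.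

What do N2-C3 and N8-C6 look like on the far side of the saddle point? At 76% of the stretch of the path in which the bonds change, the electronic energy at B3LYP-D3(BJ)/def2-SVP in the gas phase is 9.6 kcal/mol above the complex of the two partners, with N2-C3 at 1.93 Å (bond order 0.61), N8-C6 at 1.57 Å (0.89). At 76% of that stretch the path is not yet at its end: the energy there lies 20.5 kcal/mol above the minimum at the product end of the path. For the step as a whole, the calculation finds a reaction energy that comes to -10.9 kcal/mol in electronic energy between the minima at the two ends of the path at B3LYP-D3(BJ)/def2-SVP in the gas phase.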